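At the reactant end of the path, before any bond has started to change, there is one neutral molecule, `COc1cccc(C2=C[C@@H](C)N=NC2)c1`. Written with labels on the atoms that take part, the step is `COc1cccc([C:6]2=[CH:3][C@@H:7](C)[N:5]=[N:2][CH2:1]2)c1>>COc1cccc([C:6](/[CH:3]=[CH:7]/C)=[CH2:1])c1.[N:5]#[N:2]`. The step drawn here, read from left to right, is a retro-Diels-Alder loss of dinitrogen from a 3,6-dihydropyridazine to a diene.

The reactant contains one six-membered heterocyclic ring, and going round it the atoms run C6, C3, C7, N5, N2, C1 and back to C6. Four of these atoms are carbon and two are nitrogen, and the two nitrogens are neighbours. Two ring bonds are drawn double: C3-C6 between two carbons and N2-N5 between the two nitrogens. The bonds that tie the nitrogens to carbon, C7-N5 and C1-N2, are drawn single, and so are C7-C3 and C6-C1.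

The ring carbons carry different groups. C1 is a methylene group, with two hydrogens and no other substituent. C6 bears no hydrogen and carries an aryl group, a benzene ring with a methoxy group meta to the point of attachment. C3 stands between C6 and C7 and bears one hydrogen. C7 carries a methyl group and one hydrogen, and it is a stereocentre with its configuration drawn. Of the two carbons bonded to nitrogen, then, C7 bears the methyl group and C1 is the unsubstituted methylene.

Read from left to right, the step breaks two bonds: C7-N5 breaks and C1-N2 breaks. No pair of atoms that is unbonded in the reactant becomes bonded in the products. The two nitrogens leave the ring as one molecule, `[N:5]#[N:2]`, and N2-N5 rises to a triple bond. The carbons that remain form an open chain, `[CH2:1]=[C:6](/[CH:3]=[CH:7]/C)c1cccc(OC)c1`. In that diene, C7-C3 rises to a double bond, C6-C1 rises to a double bond, and C3-C6 drops to a single bond. C1 has become a terminal methylene end, the aryl group stays on C6, and the methyl group stays on C7. C7 is no longer a stereocentre, and the C7-C3 double bond is drawn with the methyl group and C6 trans across it. Every one of the six ring bonds is thus among the bonds that change, while the aryl ring and its methoxy group stay as drawn.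

At B3LYP-D3(BJ)/def2-SVP in the gas phase: electronic energies, counted from the minimum at the reactant end of the path; a bond's progress is the share made of its change in Wiberg bond order between the path's two ends. 9.2 kcal/mol is the barrier, -30.9 kcal/mol the reaction energy. The saddle point in numbers: C7-N5 1.90 Å (bond order 0.53) and C1-N2 1.77 Å (bond order 0.64). At the saddle point the two breaking bonds have come 38% of their way on the mean; its class, 274 steps computed alike, has a median of 38%, with eight of ten from 35% to 41%: this step lies inside that span. Halved at the median of their reaction energies, -31.5 kcal/mol, these steps show a median of 38% at the saddle points of the more downhill half and of 39% in the other half: in this class the two halves do not part clearly; this step is of the less downhill half. Three classes, computed alike and ordered by their median reaction energies, each with that median and, behind it, the median of how far the bonds have come at its saddle points: this step's class, 274 steps: -31.5 kcal/mol, 38%; a Wolff rearrangement, 90 steps: -23.2 kcal/mol, 40%; a Cope rearrangement, 509 steps: -2.0 kcal/mol, 49%. At the more reliable ωB97M-V/def2-TZVP the median reaction energy for the Wolff rearrangement would be about -33 kcal/mol in place of -23.2 kcal/mol.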